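Student: What can I read off this step from its structures, and what does it tell me about a further step of its class?

Tutor: Start with the drawing and the groups it places at the reacting atoms: `C[N+:2]([C-:8](c1ccco1)[CH:1]=[CH2:9])=[CH2:7]>>C[N:2]1[C:8](c2ccco2)=[CH:1][CH2:9][CH2:7]1`. The step drawn here, read from left to right, is a 1,5-electrocyclisation of a C-vinyl azomethine ylide.

On the left, N2 carries a methyl group and a formal positive charge, and it is double-bonded to C7, a methylene end. N2 is also single-bonded to C8, the carbon with the formal negative charge. C8 bears two groups. One is a furan ring, joined through the ring carbon next to the ring oxygen. The other is a vinyl group in which C1, with one hydrogen, is double-bonded to C9, the other methylene end.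

On the right stands a neutral molecule with no formal charges, a five-membered ring containing one nitrogen. The new bond is C7-C9, which joins the two methylene ends. N2-C7 drops to a single bond, and C1-C9 drops to a single bond. C8-C1 rises to a double bond, and this is the one carbon-carbon double bond of the new ring, with the furan ring attached at its C8 end.

All energies are electronic energies in the gas phase; by reaction energy is meant the difference between the reactant and the product, each at its lowest located minimum; only the level of the energy changes: the geometries are those of B3LYP-D3(BJ)/def2-SVP. The reaction energy of this step is -35.9 kcal/mol at B3LYP-D3(BJ)/def2-SVP, -43.8 kcal/mol at ωB97M-V/def2-TZVP, a shift of -7.9 kcal/mol. Within the class, over 124 counted steps, the shift has a median of -6.4 kcal/mol, eight of ten from -8.1 kcal/mol to -3.9 kcal/mol; this step is among those counted and lies inside that span. With a further step of this class in hand, its reaction energy at B3LYP-D3(BJ)/def2-SVP less 6.4 kcal/mol stands for the one at ωB97M-V/def2-TZVP; the margin is 2.5 kcal/mol, as far as that span reaches from the median; what the margin covers is the shift's spread among the counted steps, not the error of either level. On this step: -35.9 kcal/mol less 6.4 kcal/mol gives -42.3 kcal/mol; the value computed at ωB97M-V/def2-TZVP is -43.8 kcal/mol; 1.5 kcal/mol apart, inside the margin.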